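The groups around the reacting atoms can be read off the drawn reaction, `CC(=O)OC[C:9]#[N+:2][N-:5][C:3](C)=[O:4]>>CC(=O)OC[c:9]1[o:4][c:3](C)[n:5][n:2]1`. C9 carries an acetoxymethyl group and is triply bonded to N2, which bears the formal positive charge. N5 stands next to N2, bears the formal negative charge and is joined to C3. C3 carries a methyl group and a double bond to O4, the carbonyl oxygen of the acetyl group on N5. The chain therefore runs C9, N2, N5, C3, O4, and its two ends are the atoms that meet. As drawn, from left to right, this step is a ring closure of an N-acyl nitrile imine to a 1,3,4-oxadiazole. The ester group on the methylene carbon is drawn alike on both sides. The product is a neutral five-membered ring holding one oxygen and two nitrogens.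

The drawing fixes the bookkeeping. C9-O4 forms, and no bond is drawn as breaking. C3-O4 drops to a single bond, N5-C3 rises to a double bond, and C9-N2 is drawn triple on the left and double on the right. What stays open is how these changes are shared out along the path. How close are the two chain ends at the transition state? How much of the new bond exists there? What has happened to the bonds already present? Does charge shift on the two atoms that join?

By bond order is meant the Wiberg bond order in the IAO basis, by charge the IAO charge, at B3LYP-D3(BJ)/def2-SVP. The optimised saddle structure has a C9-O4 distance of 2.33 Å at the transition state, against a C9-O4 distance of 1.36 Å at the product end of the path. The new bond appears in that structure as C9-O4 with a bond order of 0.20 at the transition state, and C9-O4 has made 15% of its change in bond order. Among the bonds present in the reactant, the calculation has C3-O4 with a bond order of 1.65, N5-C3 with a bond order of 1.19 and C9-N2 with a bond order of 2.25. On the position along the path, the saddle point is early, and the path runs in one stage.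

The two joining atoms can now be followed by their charges. The open chain has C9 with a charge of 0.06 e at the reactant end of the path and O4 with a charge of -0.46 e. The saddle structure has C9 with a charge of 0.15 e at the transition state and O4 with a charge of -0.46 e.

How high is the climb to this point, and where does the step end? The level is ωB97M-V/def2-TZVP//B3LYP-D3(BJ)/def2-SVP in the gas phase and the energies are given in free energy (low modes after Grimme, 1 M), unless something else is named; a barrier is counted from the minimum at the reactant end of the path. The ring closure has a 4.2 kcal/mol barrier in free energy (low modes after Grimme, 1 M) above the minimum at the reactant end of the path at ωB97M-V/def2-TZVP//B3LYP-D3(BJ)/def2-SVP in the gas phase. The step ends with a reaction energy in free energy (low modes after Grimme, 1 M) between the minima at the two ends of the path at ωB97M-V/def2-TZVP//B3LYP-D3(BJ)/def2-SVP in the gas phase that comes to -39.9 kcal/mol.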